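`[CH:8]#[N+:5][NH-:4].Fc1cccc([C:3]#[CH:6])c1>>Fc1cccc(-[c:3]2[cH:8][n:5][nH:4][cH:6]2)c1`

`[CH:8]#[N+:5][NH-:4].Fc1c(F)c(F)c([C:3]#[CH:6])c(F)c1F>>Fc1c(F)c(F)c(-[c:3]2[cH:8][n:5][nH:4][cH:6]2)c(F)c1F`

Read from left to right, both reactions drawn here are of one class: each is a 1,3-dipolar cycloaddition of a nitrile imine to an alkyne.

What stays the same in the 3-fluorophenyl member and the pentafluorophenyl member is the nitrile imine and the reacting core of the alkyne. The nitrile imine is a chain of C8, N5 and N4: C8 carries one hydrogen and is triple-bonded to N5, N5 bears the formal positive charge and is singly bonded to N4, and N4 carries one hydrogen and the formal negative charge. The alkyne in each member is terminal: C6 carries a hydrogen, C3 carries an aryl group, and a triple bond joins the two. In both reactions two new bonds form, C8-C3 and N4-C6, one at each end of the chain. No bond breaks in the drawing. C8-N5 and C3-C6 are triple on the left and double in a drawing of the product with localised bonds. The one group that is changed is the aryl group on C3, and C3 is itself an atom that takes on a new bond. In the 3-fluorophenyl member this ring bears a single fluorine, meta to the ring carbon bonded to C3. In the pentafluorophenyl member all five remaining ring carbons bear fluorine. Each product is a pyrazole, a five-membered ring of C3, C8, N5, N4 and C6 in which N4 still bears its hydrogen, and it carries the member's aryl group on C3.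

The geometries come from B3LYP-D3(BJ)/def2-SVP for both kinds of energy, the harmonic frequencies from the same level; all barriers here come from one level, B3LYP-D3(BJ)/def2-SVP, in the gas phase; either member's barrier starts from the separated molecules; at 1.0 kcal/mol or less a gap counts as too close to call; to get the zero-point-corrected energy, the harmonic vibrations' zero-point energy is added to the electronic energy.

In electronic energy the barrier is 6.9 kcal/mol for the 3-fluorophenyl member and 5.2 kcal/mol for the pentafluorophenyl member: the pentafluorophenyl member has the lower barrier, by 1.7 kcal/mol.

In the zero-point-corrected energy the calculation gives 7.8 kcal/mol for the 3-fluorophenyl member and 6.3 kcal/mol for the pentafluorophenyl member; between the two lies a gap of 1.5 kcal/mol, the pentafluorophenyl member being the lower.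

The barriers move by +0.9 kcal/mol for the 3-fluorophenyl member and by +1.1 kcal/mol for the pentafluorophenyl member between electronic energy and the zero-point-corrected energy; taken as the pentafluorophenyl member's barrier less the 3-fluorophenyl member's, the gap is -1.7 kcal/mol in electronic energy and -1.5 kcal/mol in the zero-point-corrected energy, a move of 0.2 kcal/mol.

With 107 pairs of 111 reactions of this class counted, a gap moves by 0.1 kcal/mol in the median where a barrier moves by 0.9 kcal/mol (sizes alone), and by 0.2 kcal/mol or less in eight pairs of ten; where the gap is called in electronic energy, in 50 pairs, the order holds in the zero-point-corrected energy in 50, turns in none and is too close to call in none; this pair is among those counted.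

As for a further pair of this class, the gap in the zero-point-corrected energy is estimated as the gap in electronic energy, plus or minus 0.2 kcal/mol in eight cases of ten; a single barrier is another matter: its median move, 0.9 kcal/mol, is at least twice the gap's, 0.1 kcal/mol; these numbers are on the change of the kind of energy alone, not on how true the harmonic treatment is.

This pair's own move of the gap, 0.2 kcal/mol, lies within the 0.2 kcal/mol that covers eight cases of ten; and the order stands: the lower barrier is the pentafluorophenyl member's in electronic energy and in the zero-point-corrected energy.

How often such an estimate holds was counted on some computed cases of the class; for further cases it may hold less often.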